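`CC1N[C:9](C)([CH3:3])[NH:4][C:1]1=O`

C3-C1, C9-C3 and N4-C1: which of these have to be made and which have to be broken in `CC1N[C:9](C)([CH3:3])[NH:4][C:1]1=O>>[H]/[N:4]=[C:9](\C)NC(C)[C:1](=O)[CH3:3]`? In this step, as in every member of its class, a carbon-carbon bond forms, a carbon-carbon bond breaks, a carbon-nitrogen bond breaks and a carbon-nitrogen single bond becomes a double bond; the members are steps that start from one molecule, all from two public data sets and recomputed here. The sorting looks at the changing bonds and at which of them share an atom, at nothing beyond in the molecule; the members hold up to 10 non-hydrogen atoms.

What does the single reactant hold at the reacting atoms? It is a five-membered ring of three carbons and two nitrogens. Going round from C1, the ring runs through N4, C9, a second nitrogen bearing one hydrogen, and a carbon bearing a methyl group and one hydrogen, which is bonded to C1. C1 is a carbonyl carbon, bonded to N4, so the ring holds an amide. N4 bears one hydrogen. C9 stands between the two ring nitrogens and bears two methyl groups, and C3 is the carbon of one of them.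

Which change belongs to which bond? C3-C1 forms. C9-C3 breaks. N4-C1 breaks, so the five-membered ring opens. C9-N4 rises to a double bond. At the saddle point, C1, C3, C9 and N4 form a ring of four atoms.

What is new in the product? It is an open chain with two new functions. C1 is now a ketone carbon, bearing its oxygen, the methyl group of C3 and the chain carbon. C9 is now an amidine carbon, bearing N4 through the double bond, the second nitrogen and one methyl group.

Counted from the minimum at the reactant end of the path: electronic energies, gas phase, geometries from B3LYP-D3(BJ)/def2-SVP throughout. From B3LYP-D3(BJ)/def2-SVP to ωB97M-V/def2-TZVP this step's barrier goes from 80.8 kcal/mol to 84.1 kcal/mol: by +3.3 kcal/mol. For that change the class's median is +2.0 kcal/mol over 162 steps computed alike; eight of ten lie between -2.4 kcal/mol and +4.5 kcal/mol; this step lies inside that span. A median move of +2.0 kcal/mol is less than the scatter around it: the allowance counts for more than the median; for a next step of this class computed alike, add the class's median to its barrier at B3LYP-D3(BJ)/def2-SVP and allow 4.4 kcal/mol either way for the barrier at ωB97M-V/def2-TZVP: it held in eight of ten or more of these steps. Taken as it is, this step's barrier at B3LYP-D3(BJ)/def2-SVP misses the one at ωB97M-V/def2-TZVP by 3.3 kcal/mol; the sum with the median, 82.8 kcal/mol, is 1.3 kcal/mol off, within the allowance. This step belongs to the 162 steps counted.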